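`COC(=O)[C:7](C#N)=[N+:9]=[N-:5].CC(=O)[C:4](C)=[CH2:2]`

The forecaster thought of the ester group and the cyano group on the diazo carbon as two strong acceptors. Find that carbon, C7, in the step on the board: `COC(=O)[C:7](C#N)=[N+:9]=[N-:5].CC(=O)[C:4](C)=[CH2:2]>>COC(=O)[C@:7]1(C#N)[N:9]=[N:5][C@:4](C)(C(C)=O)[CH2:2]1`. The step drawn here, read from left to right, is a 1,3-dipolar cycloaddition of a diazo compound to an alkene. Partner A is `COC(=O)[C:7](C#N)=[N+:9]=[N-:5]`, which bears N5, C7 and N9, and partner B is `[CH2:2]=[C:4](C)C(C)=O`, which bears C2 and C4.

Before any number, read the drawing with me. What does C7 carry? It carries the ester group and the cyano group, and it is joined to N9, which is joined in turn to the terminal nitrogen N5. Now look at partner B. C2 is a bare methylene end, and C4 carries a methyl group and an acetyl group. Which atoms meet? The labels tell you: C7-C2 forms and N5-C4 forms, so two new bonds appear, and a ring of five atoms closes, with C7, N9, N5, C4 and C2 as its members. C7-N9 drops to a single bond, and C2-C4 drops to a single bond. In the product, C7 and C4 are both ring carbons with no hydrogen on them.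

Now put yourself where the forecaster stood, with the structures and nothing else. The forecaster reasoned that the two acceptors would leave the dipole markedly electron-poor. It reasoned that such a dipole would want an electron-rich alkene. The acetyl group on C4 was thought to make partner B electron-poor as well. The forecaster argued that this mismatch should push the barrier up. It also expected resistance at the fully substituted C4 during its bonding to N5. What would pull the other way? The forecaster assumed that the polar acceptors on both partners would allow some charge-transfer stabilization. The forecaster inferred a single figure for the barrier from these opposing pulls.

And the geometry? The forecaster mistook C2, which as an enone's β carbon is the alkene's electrophilic end, for a nucleophile toward the electron-poor C7, and reasoned that C7-C2 should be the shorter contact. The forecaster expected N5-C4 at the acetyl-bearing carbon to stay clearly longer. It argued that both distances should remain above their final single-bond values. The forecaster concluded that the transition state should be early.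

Now open the calculation. What does the optimised saddle point look like? It has a C7-C2 distance of 2.15 Å at the transition state. The forecast of 2.20 Å for C7-C2 came out 0.05 Å too long, which counts as a hit. Turn to the nitrogen end, where the calculation has an N5-C4 distance of 2.25 Å. The forecast of 2.60 Å for N5-C4 came out 0.35 Å too long. Compare the finished ring, which has a C7-C2 distance of 1.54 Å at the product end of the path and an N5-C4 distance of 1.48 Å.

How far have the bonds come at the saddle point? Bond orders are Wiberg bond orders in the IAO basis and charges are IAO charges, at B3LYP-D3(BJ)/def2-SVP. The new bonds show a bond order of 0.39 for C7-C2 at the transition state and a bond order of 0.29 for N5-C4. The bonds inside the partners stand at a bond order of 1.13 for C7-N9, a bond order of 1.45 for C2-C4 and a bond order of 2.31 for N9-N5. C7-C2 has made 41% of its change in bond order, and N5-C4 has made 30% of its change in bond order. On average the two forming bonds stand at 35% of their change in bond order, and the two new bonds come with a synchronicity of 0.85 at the transition state. The blind forecast that the transition state would be early holds: the transition state is early. And the path as a whole? Along the path the bonds change in one stage.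

Next, look at the frontier orbitals of the two partners. The gap from the HOMO of partner A to the LUMO of partner B at B3LYP-D3(BJ)/def2-SVP, 5.9 eV, is larger than the gap from the HOMO of partner B to the LUMO of partner A at B3LYP-D3(BJ)/def2-SVP, 3.9 eV.

Now to the energies: unless the sentence names something else, read every energy as electronic energy at ωB97M-V/def2-TZVP on geometries from B3LYP-D3(BJ)/def2-SVP in the gas phase and every barrier as measured from the complex of the two partners. What does it cost to bend each partner into its saddle-point shape, and what comes back once they interact? The 26.0 kcal/mol of electronic energy to distort partner A, the 10.0 kcal/mol of electronic energy to distort partner B and the electronic interaction energy of -24.2 kcal/mol between them add up to the barrier of 11.8 kcal/mol in electronic energy above the separated molecules at B3LYP-D3(BJ)/def2-SVP in the gas phase.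

What does the closed ring pay back? The calculation puts the whole step at a reaction energy of -24.2 kcal/mol at ωB97M-V/def2-TZVP//B3LYP-D3(BJ)/def2-SVP in the gas phase, in electronic energy, between the minima at the two ends of the path. That leaves one question: how high does the saddle point stand? The climb comes out as a 22.3 kcal/mol barrier at ωB97M-V/def2-TZVP//B3LYP-D3(BJ)/def2-SVP in the gas phase, in electronic energy, above the complex of the two partners. The blind forecast of 17.0 kcal/mol for the barrier in electronic energy above the complex of the two partners at ωB97M-V/def2-TZVP//B3LYP-D3(BJ)/def2-SVP in the gas phase came out 5.3 kcal/mol too low.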